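`Cl[C:9]#[N+:4][O-:3].CO[C@H](C)[CH:1]=[O:5]`

Chlorine sits on C9 of the nitrile oxide `Cl[C:9]#[N+:4][O-:3]`, and O3 sits on N4 at the other end of the chain. In the partner `CO[C@H](C)[CH:1]=[O:5]`, C1 is an aldehyde carbon: it carries one hydrogen, the double bond to O5, and a neighbouring stereocentre that bears a methoxy group, a methyl group and a hydrogen. The whole step as drawn: `Cl[C:9]#[N+:4][O-:3].CO[C@H](C)[CH:1]=[O:5]>>CO[C@H](C)[C@H:1]1[O:3][N:4]=[C:9](Cl)[O:5]1`. The step drawn here, read from left to right, is a 1,3-dipolar cycloaddition of a nitrile oxide to a carbonyl group.

Read the nitrile oxide as a chain of three atoms, C9, N4 and O3, with a triple bond from C9 to N4 and a single bond from N4 to O3. As drawn, N4 carries a formal positive charge and O3 a formal negative charge, and the molecule as a whole is neutral. C9 has two neighbours, the chlorine and N4. The aldehyde has no formal charges, and the pair that reacts is C1 and O5. The pairing of ends is worth writing down: the carbon end of the chain, C9, goes to the oxygen O5, and the oxygen end, O3, goes to the carbon C1. So two bonds form, C9-O5 and O3-C1. C9-N4 drops to a double bond and O5-C1 drops to a single bond. A single bond joins N4 and O3 on both sides of the arrow. New in the product is the ring through C1, O3, N4, C9 and O5, with no formal charges left: C1 now bears hydrogen, O3, O5 and the side chain and is a stereocentre as drawn, and C9 now bears O5 beside its chlorine.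

Barriers from the separated molecules, in electronic energy, in the gas phase, on geometries optimised at B3LYP-D3(BJ)/def2-SVP. The barrier of this step: 12.1 kcal/mol at M06-2X/def2-TZVP; 8.4 kcal/mol at ωB97M-V/def2-TZVP; the move, -3.7 kcal/mol. For that change the class's median is -3.3 kcal/mol over 47 steps computed alike; eight of ten lie between -3.7 kcal/mol and -2.6 kcal/mol; this step lies at the lower edge of that span. In eight of ten or more of these steps the class's median, added to the barrier at M06-2X/def2-TZVP, gave the barrier at ωB97M-V/def2-TZVP to within 0.7 kcal/mol: on a next step of the class computed alike allow for that much. For this step the sum is 8.8 kcal/mol and the barrier at ωB97M-V/def2-TZVP 8.4 kcal/mol: 0.4 kcal/mol apart, within the allowance; with nothing added the two barriers lie 3.7 kcal/mol apart; this step is one of the 47 steps counted.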